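`C/N=[C:9]1\[O:3][C@H:7]2C[C@@H:1]12`

Two bonds have to go here. C7-C1 breaks and C9-O3 breaks. Nothing new is formed between atoms that were apart in the starting material.

The starting material is `C/N=[C:9]1\[O:3][C@H:7]2C[C@@H:1]12`. Reading the drawing, C9 carries the methylimino group outside the ring and is bonded in the ring to O3 and to C1. O3 is bonded to C7, and C7 is bonded to C1, so C9, O3, C7 and C1 make a ring of four atoms. A methylene carbon bridges C7 and C1 as well and closes a ring of three atoms on that shared edge. The product is `CN=[C:9]=[CH:1]C[CH:7]=[O:3]`, an open chain. In it C9 stands between two double bonds, one to nitrogen and one to C1, and C7 has become an aldehyde carbon. C9-C1 rises to a double bond, and O3-C7 rises to a double bond. The four reacting atoms are exactly the four ring atoms, and the two bonds that are lost lie on opposite sides of that ring.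

That leaves practical questions. How high is the hill? Where along the way does the top lie? Do the two ring bonds open in one go, or is there a pause in between? How stretched are they at the top, and what is left of them at the end of the bond changes?

Some conventions are needed to read the answers. For the energies, barriers are counted from the minimum at the reactant end of the path; unless something else is named they are given in electronic energy, in the gas phase, at B3LYP-D3(BJ)/def2-SVP. For the bonds, bond orders are Wiberg bond orders in the IAO basis and charges are IAO charges.

On the shape of the route, the calculation gives a plain answer: along the path the bonds change in one stage.

Now to the top of the hill. According to the calculation, the transition state comes at 44% of the stretch of the path in which the bonds change. The things to look at in the molecule there are the two opposite edges of the four-membered ring, their lengths and what remains of their bond orders. At this spot, 44% into the stretch of the path in which the bonds change, the electronic energy at B3LYP-D3(BJ)/def2-SVP in the gas phase stands at 27.1 kcal/mol above the minimum at the reactant end of the path; C7-C1 is 1.85 Å long (bond order 0.51), C9-O3 is 1.88 Å long (0.39). Taking all the bond changes into account, judged by how far the bond changes have come, the transition state is central.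

How far along does each bond reach its own midpoint? The calculation finds that C9-O3 is half changed at 37% of the stretch of the path in which the bonds change, and that C7-C1 is half changed at 46% of that stretch.

The height of the hill is what decides whether the ring opening is within reach. The path itself gives a barrier of 27.1 kcal/mol in electronic energy above the minimum at the reactant end of the path at B3LYP-D3(BJ)/def2-SVP in the gas phase. A second energy evaluation on the same geometries gives a barrier of 31.7 kcal/mol in electronic energy above the minimum at the reactant end of the path at ωB97M-V/def2-TZVP//B3LYP-D3(BJ)/def2-SVP in the gas phase.

Past the top, the place to look is the far end of the stretch. By the drawing, the ring is open there, and the aldehyde end and the carbon with two double bonds are linked only through the methylene carbon and C1. What do the old ring edges look like at that spot, and where does the energy stand? The calculation finds that 100% into the stretch of the path in which the bonds change, the electronic energy at B3LYP-D3(BJ)/def2-SVP in the gas phase stands at 1.8 kcal/mol above the minimum at the reactant end of the path; C7-C1 is 2.24 Å long (bond order 0.09), C9-O3 is 2.45 Å long (0.03).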